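For the step `C[S@@:6](=O)[O:3][CH2:4][C:9]#[C:5]c1cccc(Cl)c1>>C[S@@:6](=O)(=[O:3])[C:5](c1cccc(Cl)c1)=[C:9]=[CH2:4]`, which bonds are made and broken, what stands on each side, and how does this step stand in its class?

C5-S6 forms and C4-O3 breaks. As drawn, from left to right, this step is a [2,3] rearrangement of a propargyl sulfinate to an allenyl sulfone. The left side is a sulfinate ester: S6 carries a methyl group, a doubly bonded oxygen without a label and a singly bonded O3, and O3 links S6 to the methylene carbon C4. C4 is joined by a single bond to C9, and C9 is joined by a triple bond to C5, which carries a benzene ring with a chlorine meta to the alkyne. The right side is a sulfone: S6 carries the methyl group, two doubly bonded oxygens, one of them O3, and C5. C5 also carries the chlorophenyl ring and stands at one end of an allene, with C9 as its middle carbon and C4 as its terminal methylene. O3-S6 rises to a double bond and C9-C4 rises to a double bond, while C5-C9, a triple bond on the left, is a double bond on the right.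

Electronic energies in the gas phase are used throughout; a reaction energy is the difference between the reactant and the product, each at its lowest located minimum; both levels are run on one set of geometries, from B3LYP-D3(BJ)/def2-SVP. The reaction energy of this step is 1.5 kcal/mol at B3LYP-D3(BJ)/def2-SVP, -12.1 kcal/mol at B3LYP-D3(BJ)/def2-TZVP: a shift of -13.6 kcal/mol; so the reaction energy changes sign with the level. Among the 78 steps counted for this class, the same change of level shifts the reaction energy by -14.3 kcal/mol in the median, by -15.3 kcal/mol to -13.1 kcal/mol in eight of ten; this step is among those counted and lies inside that span. With a further step of this class in hand, take 14.3 kcal/mol off its reaction energy at B3LYP-D3(BJ)/def2-SVP to estimate the one at B3LYP-D3(BJ)/def2-TZVP, give or take 1.2 kcal/mol (how far the span above reaches from its median); such a margin covers the move from one level to the other and says nothing of the error left at the second. For this step the rule yields 1.5 kcal/mol less 14.3 kcal/mol, that is -12.8 kcal/mol, against -12.1 kcal/mol at B3LYP-D3(BJ)/def2-TZVP, 0.7 kcal/mol away, inside the margin.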